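How high is the barrier of this step, and how much does that number depend on the level of theory you choose?

Let us look at the two molecules before any number: `CCOC(=O)[C:1]#[N+:4][O-:7].Fc1cc(F)cc([C:3]#[N:9])c1>>CCOC(=O)[c:1]1[n:4][o:7][c:3](-c2cc(F)cc(F)c2)[n:9]1`. On the left, C1 carries the ester group and is triply bonded to N4, which bears the positive charge and is joined to O7, which bears the negative one. In the second molecule, C3 is attached to a benzene ring with two fluorines and is triply bonded to N9. On the right, C1 still carries the ester group, C3 still carries the fluorinated ring, and C1, N4, O7, C3 and N9 all lie in one new ring. Two bonds form, C1-N9 and O7-C3.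

As drawn, from left to right, this step is a 1,3-dipolar cycloaddition of a nitrile oxide to a cyano group.

At the saddle point the reacting atoms form a ring of five atoms. Three questions are open. How high does that saddle point stand above the two separate molecules? What energy lies between the two sides of the reaction? How far do these numbers differ from one level to another?

The saddle point and the minima on both sides were optimised at B3LYP-D3(BJ)/def2-SVP, and each other level below is a single point on those structures. Unless something else is named, an energy here is an electronic energy at B3LYP-D3(BJ)/def2-SVP in the gas phase and a barrier is counted from the separated molecules. On that footing the calculation arrives at a barrier of 10.2 kcal/mol above the separated molecules, in electronic energy at B3LYP-D3(BJ)/def2-SVP in the gas phase. For the two sides of the reaction it has a reaction energy that comes to -56.5 kcal/mol between the separate, relaxed molecules of the two sides, in electronic energy at B3LYP-D3(BJ)/def2-SVP in the gas phase.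

Now we take the other names one at a time, starting with B3LYP/6-31G(d). Its single points yield a barrier of 14.0 kcal/mol above the separated molecules, in electronic energy at B3LYP/6-31G(d)//B3LYP-D3(BJ)/def2-SVP in the gas phase. Put against the starting figure, in electronic energy in the gas phase, the change from B3LYP-D3(BJ)/def2-SVP to B3LYP/6-31G(d)//B3LYP-D3(BJ)/def2-SVP raises the barrier, counted from the separated molecules, by 3.8 kcal/mol. Between the two sides there stands a reaction energy that comes to -54.1 kcal/mol between the separate, relaxed molecules of the two sides, in electronic energy at B3LYP/6-31G(d)//B3LYP-D3(BJ)/def2-SVP in the gas phase.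

What about PBE0-D3(BJ)/def2-TZVP, with its own functional and basis set? Here the saddle point comes out with a barrier of 12.8 kcal/mol above the separated molecules, in electronic energy at PBE0-D3(BJ)/def2-TZVP//B3LYP-D3(BJ)/def2-SVP in the gas phase. Again set against the starting figure, in electronic energy in the gas phase, the change from B3LYP-D3(BJ)/def2-SVP to PBE0-D3(BJ)/def2-TZVP//B3LYP-D3(BJ)/def2-SVP raises the barrier, counted from the separated molecules, by 2.6 kcal/mol. The two sides are separated by a reaction energy that comes to -60.9 kcal/mol between the separate, relaxed molecules of the two sides, in electronic energy at PBE0-D3(BJ)/def2-TZVP//B3LYP-D3(BJ)/def2-SVP in the gas phase.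

The same two questions go to M06-2X/6-311+G(d,p). The calculation now has a barrier of 15.3 kcal/mol above the separated molecules, in electronic energy at M06-2X/6-311+G(d,p)//B3LYP-D3(BJ)/def2-SVP in the gas phase. As a shift, in electronic energy in the gas phase, the change from B3LYP-D3(BJ)/def2-SVP to M06-2X/6-311+G(d,p)//B3LYP-D3(BJ)/def2-SVP raises the barrier, counted from the separated molecules, by 5.1 kcal/mol. For the reaction as a whole we read a reaction energy that comes to -59.5 kcal/mol between the separate, relaxed molecules of the two sides, in electronic energy at M06-2X/6-311+G(d,p)//B3LYP-D3(BJ)/def2-SVP in the gas phase.

One name remains, ωB97X-D/def2-SVP, which uses the basis set of the optimisation. For the two sides it has a reaction energy that comes to -63.3 kcal/mol between the separate, relaxed molecules of the two sides, in electronic energy at ωB97X-D/def2-SVP//B3LYP-D3(BJ)/def2-SVP in the gas phase. At the saddle point it has a barrier of 13.9 kcal/mol above the separated molecules, in electronic energy at ωB97X-D/def2-SVP//B3LYP-D3(BJ)/def2-SVP in the gas phase. Last comes the shift for this name: in electronic energy in the gas phase, the change from B3LYP-D3(BJ)/def2-SVP to ωB97X-D/def2-SVP//B3LYP-D3(BJ)/def2-SVP raises the barrier, counted from the separated molecules, by 3.7 kcal/mol.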